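We start with what the forecaster saw: the two structures, the bonds that change, the level and the medium, and none of the numbers. We write the reaction as drawn: `CN(N)[C:6](O)=[O:9].C[CH2:8][CH2:5][OH:2]>>[O:2]=[CH2:5].CN(N)[C:6](O)([OH:9])[CH2:8]C`. Partner A is `C[CH2:8][CH2:5][OH:2]`, which bears O2, H2, C5 and C8, and partner B is `CN(N)[C:6](=[O:9])O`, which bears C6 and O9.

Read off the drawing, the ethyl group moves from C5 to C6 and H2 moves from O2 to O9. C5-C8 breaks and O2-H2 breaks, while C8-C6 forms and H2-O9 forms. C5-O2 rises to a double bond and C6-O9 drops to a single bond. That leaves formaldehyde on one side and, on the other, a C6 that carries two hydroxyl groups, the ethyl group and the nitrogen.

Let us follow the reasoning from there, with the board still empty of numbers. The forecaster reasoned that carbon would be a poor bridging atom for this shift. It expected C8 to be partly bonded to two carbons at once, with no lone pair or pi system to help. It expected the nitrogen and the second hydroxyl on C6 to deactivate the carbonyl by donating into it. The forecaster concluded that the barrier would stand above those of hydrogen-transfer steps. For the geometry the forecaster expected a long C8-C6 contact with C8 perched between C5 and C6. The forecaster judged that the proton transfer would be easier and further along, with H2 already close to O9. The forecaster reasoned that the products would lie above the reactants in energy. It reasoned that C8-C6 would have to be substantially formed before the formaldehyde pi bond could pay back. A late transition state should follow from both.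

Now we let the calculation speak, energies first. What follows is electronic energy at ωB97M-V/def2-TZVP on geometries from B3LYP-D3(BJ)/def2-SVP in the gas phase wherever nothing else is named, with each barrier counted from the separated molecules. For the two sides of the equation the calculation gives a reaction energy in electronic energy between the separate, relaxed molecules of the two sides at ωB97M-V/def2-TZVP//B3LYP-D3(BJ)/def2-SVP in the gas phase that comes to 24.9 kcal/mol. Taking the climb apart into distortion and interaction, the 148.5 kcal/mol of electronic energy to distort partner A, the 28.6 kcal/mol of electronic energy to distort partner B and the electronic interaction energy of -100.1 kcal/mol between them add up to the barrier of 77.0 kcal/mol in electronic energy above the separated molecules at B3LYP-D3(BJ)/def2-SVP in the gas phase. Our working figure for the climb is an 87.3 kcal/mol barrier in electronic energy above the separated molecules at ωB97M-V/def2-TZVP//B3LYP-D3(BJ)/def2-SVP in the gas phase. The blind forecast of 62.0 kcal/mol for the barrier in electronic energy above the separated molecules at ωB97M-V/def2-TZVP//B3LYP-D3(BJ)/def2-SVP in the gas phase came out 25.3 kcal/mol too low.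

Next we go to the saddle point itself, which has a single imaginary frequency of 575i cm-1. For the new carbon-carbon bond we read C8-C6 at 1.55 Å at the product end of the path and then C8-C6 at 2.25 Å at the transition state. The forecast of 2.15 Å for C8-C6 came out 0.10 Å too short, which counts as a hit. For the hydrogen arriving at O9 we write down H2-O9 at 0.98 Å at the product end of the path and then H2-O9 at 1.02 Å at the transition state. The forecast of 1.15 Å for H2-O9 came out 0.13 Å too long. On the breaking side we put C5-C8 at 1.53 Å at the reactant end of the path beside C5-C8 at 2.27 Å at the transition state. The other breaking bond has O2-H2 at 0.98 Å at the reactant end of the path beside O2-H2 at 1.53 Å at the transition state.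

One convention before we go on: by bond order is meant the Wiberg bond order in the IAO basis, by charge the IAO charge, at B3LYP-D3(BJ)/def2-SVP. Does charge pass between the partners? Partner B has given up 0.04 e of charge at the transition state, and partner A has taken up 0.04 e of charge at the transition state. On the migrating carbon we set a charge of -0.24 e on C8 at the reactant end of the path beside a charge of -0.42 e on C8 at the transition state.

Now, how far has each bond come? On the carbon side of the ring, C8-C6 has made 40% of its change in bond order, and C5-C8 has made 67% of its change in bond order. On the hydrogen side, H2-O9 has made 85% of its change in bond order, and O2-H2 has made 87% of its change in bond order. Following the hydrogen, along the path O2-H2 and H2-O9 change together. The bond order of H2-O9 at the transition state, 0.67, is larger than that of C8-C6, 0.39. The two bonds that change order stand at C5-O2 with a bond order of 1.57 at the transition state and C6-O9 with a bond order of 1.14. Over the whole set, the four forming and breaking bonds have made 70% of their change in bond order on average. The blind forecast that the transition state would be late holds: this is a late transition state.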